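Start with what sits on the reacting atoms. In the diazo ketone `CC(=O)[CH:5]=[N+:2]=[N-:6]`, C5 carries an acetyl group and is joined to N2, and N6 is the open nitrogen end. In acrylamide, `NC(=O)[CH:4]=[CH2:3]`, C4 bears the amide group and C3 is the bare methylene end. The product `CC(=O)[C@@H:5]1[N:2]=[N:6][C@H:4](C(N)=O)[CH2:3]1` is a five-membered ring. Two bonds form: C5-C3 forms between the diazo carbon and the methylene end, and N6-C4 forms at the carbon with the amide group. The double bonds C3-C4 and C5-N2 each drop to a single bond.

The forecaster reasoned that the diazo carbon is the nucleophilic end of its molecule, and that the methylene end of the alkene should be its natural partner. It reasoned that the acetyl group pulls electron density out of the diazo compound, and that the amide does the same to the alkene. Two such partners should interact weakly through their frontier orbitals, so the forecaster expected a barrier of middling height. For the reaction energy the forecaster argued that two pi bonds are exchanged for two sigma bonds, and that a diazo compound should release plenty of energy on ring closure. It thought that the lost conjugation of the acetyl group with C5 would take some of this back.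

How high is the climb? A convention comes before any value: energies are given in electronic energy at ωB97M-V/def2-TZVP//B3LYP-D3(BJ)/def2-SVP in the gas phase, unless something else is named, and a barrier is counted from the separated molecules. For this saddle point, with its ring of five reacting atoms, the calculation finds a barrier in electronic energy above the separated molecules at ωB97M-V/def2-TZVP//B3LYP-D3(BJ)/def2-SVP in the gas phase that comes to 11.3 kcal/mol. The blind forecast of 16.0 kcal/mol for the barrier in electronic energy above the separated molecules at ωB97M-V/def2-TZVP//B3LYP-D3(BJ)/def2-SVP in the gas phase came out 4.7 kcal/mol too high. The ring product lies at a reaction energy of -33.5 kcal/mol in electronic energy between the separate, relaxed molecules of the two sides at ωB97M-V/def2-TZVP//B3LYP-D3(BJ)/def2-SVP in the gas phase. On the energy released: the blind forecast of -35.0 kcal/mol for the reaction energy in electronic energy between the separate, relaxed molecules of the two sides at ωB97M-V/def2-TZVP//B3LYP-D3(BJ)/def2-SVP in the gas phase came out 1.5 kcal/mol too low, which counts as a hit.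

That barrier depends on where the count starts. The two molecules can settle into a complex on the way to bond formation, and counting from there yields a barrier in electronic energy above the complex of the two partners at ωB97M-V/def2-TZVP//B3LYP-D3(BJ)/def2-SVP in the gas phase that comes to 17.3 kcal/mol.

Next comes the level of theory, applied to unchanged geometries: keeping the structures of the saddle point and of the minima on both sides as B3LYP-D3(BJ)/def2-SVP gave them, the barrier in electronic energy above the separated molecules in the gas phase is 6.9 kcal/mol at B3LYP-D3(BJ)/def2-SVP, 5.9 kcal/mol at B3LYP-D3(BJ)/6-31G(d), 11.1 kcal/mol at ωB97X-D/6-311+G(d,p), 13.4 kcal/mol at ωB97X-D/def2-TZVP and 11.3 kcal/mol at ωB97M-V/def2-TZVP. Against the geometry's own level, going from B3LYP-D3(BJ)/def2-SVP to ωB97X-D/def2-TZVP//B3LYP-D3(BJ)/def2-SVP, in electronic energy in the gas phase, raises the barrier, counted from the separated molecules, by 6.6 kcal/mol. With the other basis set for that functional, going from B3LYP-D3(BJ)/def2-SVP to ωB97X-D/6-311+G(d,p)//B3LYP-D3(BJ)/def2-SVP, in electronic energy in the gas phase, raises the barrier, counted from the separated molecules, by 4.3 kcal/mol.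

The medium is the remaining variable. For the polar solvent, going from the gas phase to the SMD (solvation model based on density) continuum model of acetonitrile at B3LYP-D3(BJ)/def2-SVP, in electronic energy, raises the barrier, counted from the separated molecules, by 2.5 kcal/mol. For toluene, going from the gas phase to the SMD (solvation model based on density) continuum model of toluene at B3LYP-D3(BJ)/def2-SVP, in electronic energy, raises the barrier, counted from the separated molecules, by 1.6 kcal/mol.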